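The reactant `[CH2:10]=[CH:1][CH2:3][O:13][c:9]1[cH:12][cH:4][c:8](-c2ccccc2Cl)[cH:11][cH:7]1` carries an allyl group on O13, joined through its methylene end C3, and C10 is the terminal alkene carbon of that group, bound to C1. O13 sits on the ring carbon C9. Next to C9 stands C12, which bears only a hydrogen. A chlorophenyl group sits on C8, para to C9, with its chlorine ortho to the bond that joins the two rings. Drawn with labels, the step is `Clc1ccccc1-[c:8]1[cH:4][cH:12][c:9]([O:13][CH2:3][CH:1]=[CH2:10])[cH:7][cH:11]1>>Clc1ccccc1[C:8]1=[CH:4][C@H:12]([CH2:10][CH:1]=[CH2:3])[C:9](=[O:13])[CH:7]=[CH:11]1`.

The step drawn here, read from left to right, is a Claisen-type [3,3]-sigmatropic rearrangement of an allyl vinyl or allyl aryl ether, sulfide or amine.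

Reading the two sides against each other, C12-C10 forms and O13-C3 breaks. C9-O13 rises to a double bond, C3-C1 rises to a double bond, and C1-C10 drops to a single bond. In the product `[CH2:3]=[CH:1][CH2:10][C@H:12]1[CH:4]=[C:8](c2ccccc2Cl)[CH:11]=[CH:7][C:9]1=[O:13]`, C12 bears a hydrogen and the allyl group, now joined through C10, while C3 has become the terminal methylene end.

The forecaster reasoned that the main cost of the step would be the disruption of the ring's conjugation and that it would be paid at the transition state. One would expect the chlorophenyl group on C8 to lie too remote from C12 to move the barrier strongly. The forecaster inferred a figure for the barrier from these two points. The forecaster argued that the weak and polar O13-C3 should run ahead of C12-C10. It reasoned that C12 would resist losing conjugation. It concluded that the transition state should be central overall. It expected one stage through a single transition state, with no intermediate.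

Now the path. The level is B3LYP-D3(BJ)/def2-SVP in the gas phase and the energies are given in electronic energy, unless something else is named; a barrier is counted from the minimum at the reactant end of the path. The bond orders are of Wiberg's kind, in the IAO basis. The atoms to watch are C10, C12, O13 and C3: 4% into the stretch of the path in which the bonds change, the electronic energy at B3LYP-D3(BJ)/def2-SVP in the gas phase stands at 12.4 kcal/mol above the minimum at the reactant end of the path; C12-C10 is 2.61 Å long (bond order 0.04), O13-C3 is 1.51 Å long (0.87).

Where does the transition state lie? The transition state lies at 54% of the stretch of the path in which the bonds change. The blind forecast that the transition state would be central holds: judged by how far the bond changes have come at the transition state, 55% on average (under 40% early, over 60% late), the transition state is central; the per cent of the stretch says where it lies on the way, which is another measure. Six of the labelled atoms form a ring at the transition state, and its shape is a chair.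

How high is the climb? The calculation gives a barrier in electronic energy above the minimum at the reactant end of the path at ωB97M-V/def2-TZVP//B3LYP-D3(BJ)/def2-SVP in the gas phase that comes to 39.2 kcal/mol. The path's own profile has a barrier in electronic energy above the minimum at the reactant end of the path at B3LYP-D3(BJ)/def2-SVP in the gas phase that comes to 33.0 kcal/mol. On the number, the blind forecast of 33.0 kcal/mol for the barrier in electronic energy above the minimum at the reactant end of the path at B3LYP-D3(BJ)/def2-SVP in the gas phase is exactly the calculated value and counts as a hit.

Do C12-C10 and O13-C3 change together or one after the other? O13-C3 is half changed at 39% of the stretch of the path in which the bonds change, and C12-C10 is half changed at 63% of that stretch. In the optimised structure, at the transition state, C12-C10 is less advanced than O13-C3. As to the sequence, the blind forecast that O13-C3 would change before C12-C10 along the path holds: along the path O13-C3 changes before C12-C10. The forecast that the path would run in one stage holds: the path runs in one stage.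

Back at C12-C10 and O13-C3, 77% into the stretch of the path in which the bonds change, the electronic energy at B3LYP-D3(BJ)/def2-SVP in the gas phase stands at 28.4 kcal/mol above the minimum at the reactant end of the path; C12-C10 is 1.93 Å long (bond order 0.65), O13-C3 is 2.37 Å long (0.10). At 77% of that stretch the path is not yet at its end: the energy there lies 16.1 kcal/mol above the minimum at the product end of the path. The step as a whole has a reaction energy in electronic energy between the minima at the two ends of the path at B3LYP-D3(BJ)/def2-SVP in the gas phase that comes to 12.3 kcal/mol.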